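The question: for the step `N#CC/[CH:4]=[CH:6]/[CH:2]=[CH:1]/CCC[CH:5]=[CH2:8]>>N#CC[C@@H:4]1[CH2:8][C@H:5]2CCC[C@@H:1]2[CH:2]=[CH:6]1`, how high is the barrier, how long are the two forming bonds at the transition state, and where does that state lie between reactant and product?

The forecaster saw only the structures and the bonds that change, and it saw no number of the calculation. As drawn, from left to right, this step is an intramolecular Diels-Alder reaction. The diene runs over C4, C6, C2 and C1, the vinyl group is C5 and C8, and a three-carbon tether joins C1 to C5. C4 bears the cyanomethyl group, and the carbon of that group next to the diene is saturated. As drawn, C1-C5 and C4-C8 form, C2-C6 rises to a double bond, and C1-C2, C6-C4 and C5-C8 each drop to a single bond. The product `N#CC[C@H]1C=C[C@H]2CCC[C@@H]2C1` has a five-membered ring fused to a six-membered ring.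

The forecaster reasoned that the cyano group could exert only a weak inductive pull. It judged the terminal alkene to be unactivated. It concluded that the step should run without strong polarization, with a barrier close to that of a simple hydrocarbon triene. The forecaster expected the two forming bonds to differ in length. It reasoned that the tether would hold C1 and C5 close and that the trans arrangement would let them approach with little twist. C1-C5 should then be the shorter, more advanced bond. It expected C4-C8 to lag somewhat. The forecaster pictured both bonds as within bonding distance yet short of their final length, with the diene still largely intact. It concluded that the transition state should sit centrally between reactant and product.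

Now the calculation. It locates a saddle point with a single imaginary frequency of 492i cm-1. The ring fusion at the saddle point is trans.

Unless something else is named, barriers are counted from the reactant at its lowest located minimum and given in electronic energy, in the gas phase, at ωB97M-V/def2-TZVP//B3LYP-D3(BJ)/def2-SVP. The climb to that saddle point comes out as a barrier of 28.1 kcal/mol at ωB97M-V/def2-TZVP//B3LYP-D3(BJ)/def2-SVP in the gas phase, in electronic energy, above the reactant at its lowest located minimum. The blind forecast of 27.0 kcal/mol for the barrier in electronic energy above the reactant at its lowest located minimum at ωB97M-V/def2-TZVP//B3LYP-D3(BJ)/def2-SVP in the gas phase lies 1.1 kcal/mol under the calculated value and counts as a hit. The step as a whole comes with a reaction energy of -35.0 kcal/mol at ωB97M-V/def2-TZVP//B3LYP-D3(BJ)/def2-SVP in the gas phase, in electronic energy, between the reactant and the product, each at its lowest located minimum.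

Next, the geometry of the new bonds. The optimised saddle point has C1-C5 at 2.21 Å at the transition state. The forecast of 2.20 Å for C1-C5 is 0.01 Å shorter than the calculated value and counts as a hit. The other new bond appears as C4-C8 at 2.25 Å. The forecast of 2.30 Å for C4-C8 is 0.05 Å longer than the calculated value and counts as a hit. Set side by side, C4-C8 at the transition state, 2.25 Å, is longer than C1-C5, 2.21 Å. The finished ring bonds show C1-C5 at 1.53 Å at the product end of the path and C4-C8 at 1.55 Å.

By bond order is meant the Wiberg bond order in the IAO basis, by charge the IAO charge, at B3LYP-D3(BJ)/def2-SVP. The motion across the saddle point involves both new bonds: C1-C5 makes up 46% of the stretching of the two forming bonds in the imaginary mode, and C4-C8 makes up 54% of the stretching of the two forming bonds in the imaginary mode. Along the path C4-C8 and C1-C5 change together, and the path has a single stage.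

How far have the bonds come? The saddle point carries C1-C5 with a bond order of 0.35 at the transition state and C4-C8 with a bond order of 0.37. The old framework appears there with C2-C6 with a bond order of 1.38 and C1-C2 with a bond order of 1.47. Beside them stand C6-C4 with a bond order of 1.48 and C5-C8 with a bond order of 1.52. In terms of progress, C1-C5 stands at 36% of its change in bond order, and C4-C8 stands at 37% of its change in bond order. At the transition state, C4-C8 and C1-C5 are about equally far along. On average the two forming bonds stand at 37% of their change in bond order at the transition state, with a synchronicity of 0.98 at the transition state. The blind forecast that the transition state would be central does not hold: the saddle point is early.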